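`C=[C:1]=[N+:5]=[C:4](N)[CH-:3]C`

One bond has to be made here, C3-C1, and no bond has to be broken. The starting material is `C=[C:1]=[N+:5]=[C:4](N)[CH-:3]C`. It is an open chain: C1 carries a terminal methylene group and is drawn with a double bond to N5, N5 carries the formal positive charge and is drawn with a second double bond to C4, C4 bears the amino group, and C3, next to C4, carries a methyl group and the formal negative charge. The product is `C=[C:1]1[N:5]=[C:4](N)[CH:3]1C`, a four-membered ring made up of C1, N5, C4 and C3, with both formal charges gone. In the drawings N5-C1 drops to a single bond, and the methylene group stays outside the ring on C1. At the saddle point the reacting atoms C1, N5, C4 and C3 form a ring of four atoms.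

For somebody planning to use such a ring closure, the practical question is how high the climb is. A second question comes with it. A barrier always belongs to some level of theory; by how much does this number differ when the same step is evaluated at another level? For what comes next, the level is B3LYP-D3(BJ)/def2-SVP in the gas phase and the energies are given in electronic energy, unless something else is named; a barrier is counted from the minimum at the reactant end of the path. The saddle point and the minima on both sides of it were optimised there, and each of the other levels is a single-point energy on those structures.

The shifts come before the barriers themselves. Leaving out the dispersion term is the nearest change in name, and set against B3LYP-D3(BJ)/def2-SVP, B3LYP/def2-SVP//B3LYP-D3(BJ)/def2-SVP moves the barrier, counted from the minimum at the reactant end of the path, by 0.4 kcal/mol, which counts as about the same, both in electronic energy in the gas phase. The next level differs in name throughout, and set against B3LYP-D3(BJ)/def2-SVP, M06-2X/def2-TZVP//B3LYP-D3(BJ)/def2-SVP moves the barrier, counted from the minimum at the reactant end of the path, by 0.8 kcal/mol, which counts as about the same, both in electronic energy in the gas phase. For the remaining level, set against B3LYP-D3(BJ)/def2-SVP, ωB97M-V/def2-TZVP//B3LYP-D3(BJ)/def2-SVP lowers the barrier, counted from the minimum at the reactant end of the path, by 1.1 kcal/mol, both in electronic energy in the gas phase.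

Now the heights, with the levels taken in the same sequence. As for the climb from the open chain to the saddle point, with the saddle point and the minima on both sides kept as optimised at B3LYP-D3(BJ)/def2-SVP, the barrier in electronic energy above the minimum at the reactant end of the path in the gas phase comes to 28.2 kcal/mol at B3LYP-D3(BJ)/def2-SVP, 28.6 kcal/mol at B3LYP/def2-SVP, 29.1 kcal/mol at M06-2X/def2-TZVP and 27.2 kcal/mol at ωB97M-V/def2-TZVP.

What does closing the ring give back in energy? At the geometry's own level the step has a -8.6 kcal/mol reaction energy in electronic energy between the minima at the two ends of the path at B3LYP-D3(BJ)/def2-SVP in the gas phase. The single point that leaves out the dispersion term yields a -8.5 kcal/mol reaction energy in electronic energy between the minima at the two ends of the path at B3LYP/def2-SVP//B3LYP-D3(BJ)/def2-SVP in the gas phase. Next comes a -10.0 kcal/mol reaction energy in electronic energy between the minima at the two ends of the path at M06-2X/def2-TZVP//B3LYP-D3(BJ)/def2-SVP in the gas phase. The remaining level ends the series with a -12.6 kcal/mol reaction energy in electronic energy between the minima at the two ends of the path at ωB97M-V/def2-TZVP//B3LYP-D3(BJ)/def2-SVP in the gas phase.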